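`C=[CH:5]/[C:9](N)=[CH:7]\O`

The bonds to be made, C9-H5 and C7-C5, and the bond to be broken, C5-H5, belong to the step `C=[CH:5]/[C:9](N)=[CH:7]\O>>C=[C:5]1[CH:7](O)[CH:9]1N`. This step is classed by the bonds that change in it: a carbon-carbon bond forms, a carbon-hydrogen bond forms, a carbon-hydrogen bond breaks and a carbon-carbon double bond becomes a single bond; the other members are steps that start from one molecule, taken from a public data set and computed anew, that share this pattern. Of a structure only the changing bonds, and which of them have an atom in common, decide on membership; 9 non-hydrogen atoms is the largest member's size. The reactant is a neutral open-chain diene of four carbons. Its terminal methylene carbon is double-bonded to C5, which carries H5 and is joined by a single bond to C9. C9 bears an amino group and is double-bonded to C7, and C7 carries a hydroxyl group and one hydrogen of its own. H5 changes its partner: C5-H5 breaks and C9-H5 forms, which places that hydrogen on the carbon with the amino group. C7-C5 forms between the hydroxyl-bearing carbon and the carbon next to the methylene end, and C9-C7 drops to a single bond. At the saddle point the reacting atoms form a ring of four atoms. The product is a methylenecyclopropane, and what is new in it is a ring of three carbons, C5, C7 and C9. In that ring C5 now carries the exocyclic double bond and no hydrogen, C7 holds the hydroxyl group and its hydrogen, and C9 holds the amino group and the former H5. Counted from the minimum at the reactant end of the path: electronic energies, gas phase, geometries from B3LYP-D3(BJ)/def2-SVP throughout. From B3LYP/def2-SVP to B3LYP-D3(BJ)/def2-SVP this step's barrier goes from 92.4 kcal/mol to 92.9 kcal/mol: by +0.5 kcal/mol. Over 53 steps of the class, computed alike, that change has a median of +0.1 kcal/mol; its middle eight tenths run from -0.6 kcal/mol to +0.7 kcal/mol: this step lies inside that span. In the median the class hardly moves, by +0.1 kcal/mol: what matters is the allowance; take the barrier at B3LYP/def2-SVP of a next step computed alike and add the median of its class; the barrier at B3LYP-D3(BJ)/def2-SVP should lie within 0.7 kcal/mol of that: eight of ten or more of the counted steps lay inside. Taken as it is, this step's barrier at B3LYP/def2-SVP misses the one at B3LYP-D3(BJ)/def2-SVP by 0.5 kcal/mol; once the median is added the distance is 0.4 kcal/mol (the sum: 92.5 kcal/mol): within the allowance. This step is itself among the 53 steps counted.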